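A: The step as drawn runs `C[C:2]#[N+:8][CH-:5]/[CH:7]=[C:1](/CC#N)[CH3:4]>>C/[CH:2]=[N:8]/[CH:5]=[CH:7]\[C:1](CC#N)=[CH2:4]`. C2 carries a methyl group and is triply bonded to N8, which has a formal plus charge. N8 is joined to C5, which has a formal minus charge, and C5 is joined through C7 to C1. C1 bears the cyanomethyl group and also C4, a methyl carbon that holds H4.

B: Which bonds must change?

A: H4-C4 breaks and H4-C2 forms. C4-C1 rises to a double bond, C1-C7 drops to a single bond, C7-C5 rises to a double bond, and C2-N8 drops from a triple to a double bond.

A: The step drawn here, read from left to right, is a [1,6] shift of hydrogen from a methyl group, cis to the dipole on the far carbon of the vinyl group, to the nitrile carbon of a C-vinyl nitrile ylide, giving a 2-azatriene.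

B: Then the open questions. How high is the barrier, and what does that number stand for? Does it move with the kind of energy? From where is it counted?

A: To start, the level is ωB97M-V/def2-TZVP//B3LYP-D3(BJ)/def2-SVP in the gas phase, the energies are given in electronic energy and a barrier is counted from the reactant at its lowest located minimum, unless something else is named. The climb to the saddle point comes out as a barrier of 14.8 kcal/mol at ωB97M-V/def2-TZVP//B3LYP-D3(BJ)/def2-SVP in the gas phase, in electronic energy, above the reactant at its lowest located minimum.

B: With zero-point energy included?

A: The step then has a barrier of 12.9 kcal/mol at ωB97M-V/def2-TZVP//B3LYP-D3(BJ)/def2-SVP in the gas phase, in electronic energy with zero-point energy, above the reactant at its lowest located minimum.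

B: Enthalpy?

A: Here the climb stands at a barrier of 11.8 kcal/mol at ωB97M-V/def2-TZVP//B3LYP-D3(BJ)/def2-SVP in the gas phase, in enthalpy, above the reactant at its lowest located minimum.

B: And free energy?

A: In the harmonic treatment the step has a barrier of 14.7 kcal/mol at ωB97M-V/def2-TZVP//B3LYP-D3(BJ)/def2-SVP in the gas phase, in free energy (harmonic, 1 atm), above the reactant at its lowest located minimum.

B: What is the treatment of low modes after Grimme?

A: It gives each vibration an entropy between that of a harmonic oscillator and that of a free rotor, the closer to the rotor the softer the vibration, and it leaves zero-point energy and enthalpy harmonic. Under that treatment the step carries a barrier of 14.4 kcal/mol at ωB97M-V/def2-TZVP//B3LYP-D3(BJ)/def2-SVP in the gas phase, in free energy (low modes after Grimme, 1 atm), above the reactant at its lowest located minimum.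

B: And the standard state?

A: The harmonic treatment at the other standard state comes to a barrier of 14.7 kcal/mol at ωB97M-V/def2-TZVP//B3LYP-D3(BJ)/def2-SVP in the gas phase, in free energy (harmonic, 1 M), above the reactant at its lowest located minimum. The treatment after Grimme at that standard state comes to a barrier of 14.4 kcal/mol at ωB97M-V/def2-TZVP//B3LYP-D3(BJ)/def2-SVP in the gas phase, in free energy (low modes after Grimme, 1 M), above the reactant at its lowest located minimum.

B: Is there a second place to count from?

A: A second starting point lies on the path itself, and from it the step shows a barrier of 12.6 kcal/mol at ωB97M-V/def2-TZVP//B3LYP-D3(BJ)/def2-SVP in the gas phase, in electronic energy, above the minimum at the reactant end of the path.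

B: Where does the step lead?

A: The step has a -16.4 kcal/mol reaction energy at B3LYP-D3(BJ)/def2-SVP in the gas phase, in electronic energy, between the minima at the two ends of the path. It shows a -23.2 kcal/mol reaction energy at ωB97M-V/def2-TZVP//B3LYP-D3(BJ)/def2-SVP in the gas phase, in electronic energy, between the minima at the two ends of the path.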